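At the reactant end of the path the molecule is `COC(OC)[C@@H:1]1[CH2:11][C@@H:7]2[CH:2]=[CH:10][C@H:3]1[CH:4]=[CH:6]2`, and the first job is simply to read the skeleton, which holds eight ring carbons. Two bridgehead carbons, C7 and C3, are tied together by three two-carbon bridges. One bridge is C2-C10, a double bond, and a second is C4-C6, also a double bond. The third bridge is saturated: C11, a plain methylene, is joined to C7, and C1 is joined to C3 and to C11. Every ring traced through both bridgeheads and two of the bridges has six atoms. C1 carries the one substituent, a carbon with one hydrogen and two methoxy groups, a dimethyl acetal.

The step as drawn is `COC(OC)[C@@H:1]1[CH2:11][C@@H:7]2[CH:2]=[CH:10][C@H:3]1[CH:4]=[CH:6]2>>COC(OC)[CH:1]=[CH2:11].[cH:7]1[cH:2][cH:10][cH:3][cH:4][cH:6]1`.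

The step drawn here, read from left to right, is a retro-Diels-Alder loss of an alkene from a bicyclooctadiene to an arene.

Reading the two sides against each other, two bonds break, C7-C11 and C3-C1. C7 and C3 each lose one carbon neighbour. C1-C11 rises to a double bond, and C1 and C11 leave with the acetal carbon as `[CH2:11]=[CH:1]C(OC)OC`. The acetal carbon and its two methoxy groups take no part in the drawn bond changes; they simply ride along on C1. The other six carbons, C7, C2, C10, C3, C4 and C6, were already joined in a ring, and that ring comes away as `c1ccccc1`. That much a chemist reads from the drawing; energies and bond orders have to come from the calculation.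

Unless something else is named, an energy here is an electronic energy at B3LYP-D3(BJ)/def2-SVP in the gas phase, and a barrier is counted from the minimum at the reactant end of the path. By bond order is meant the Wiberg bond order in the IAO basis.

The two bonds to watch are C7-C11 and C3-C1: at 27% of the stretch of the path in which the bonds change the electronic energy at B3LYP-D3(BJ)/def2-SVP in the gas phase is 23.9 kcal/mol above the minimum at the reactant end of the path, with C7-C11 at 1.89 Å (bond order 0.72), C3-C1 at 1.99 Å (0.66).

Where does the transition state lie? The transition state lies at 44% of the stretch of the path in which the bonds change. Judged by how far the bond changes have come, the transition state is central.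

How high does the energy stand there? The calculation gives a barrier of 28.5 kcal/mol in electronic energy above the minimum at the reactant end of the path at B3LYP-D3(BJ)/def2-SVP in the gas phase. Beside it stands a barrier of 35.4 kcal/mol in electronic energy above the minimum at the reactant end of the path at ωB97M-V/def2-TZVP//B3LYP-D3(BJ)/def2-SVP in the gas phase.

Along the path the bonds change in one stage.

Now back to the same two bonds, C7-C11 and C3-C1: at 97% of the stretch of the path in which the bonds change the electronic energy at B3LYP-D3(BJ)/def2-SVP in the gas phase is 8.9 kcal/mol above the minimum at the reactant end of the path, with C7-C11 at 2.59 Å (bond order 0.06), C3-C1 at 2.61 Å (0.05).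

At 97% of that stretch the path is not yet at its end: the energy there lies 15.6 kcal/mol above the minimum at the product end of the path. The step has a reaction energy in electronic energy between the minima at the two ends of the path at B3LYP-D3(BJ)/def2-SVP in the gas phase that comes to -6.7 kcal/mol.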